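`Clc1cccc([C:8]2=[CH:10][CH2:1][CH:3]=[CH:5][CH2:11]2)c1>>Clc1cccc(-[c:8]2[cH:10][cH:1][cH:3][cH:5][cH:11]2)c1.[H][H]`

`F[C:8]1=[CH:10][CH2:1][CH:3]=[CH:5][CH2:11]1>>F[c:8]1[cH:10][cH:1][cH:3][cH:5][cH:11]1.[H][H]`

The two reactions shown share their class: either one, taken from left to right as drawn, is a loss of dihydrogen from a cyclohexa-1,4-diene to an arene.

Both reactions start from a six-membered ring of C8, C10, C1, C3, C5 and C11, with C1 and C11 as its two methylene carbons, and both end in a benzene ring and a molecule of dihydrogen. On the left-hand side, H1 stands on C1 and H11 on C11, and C10-C8 and C5-C3 are drawn as double bonds. On the right-hand side, H1-C1 and C11-H11 are gone, and the new bond H1-H11 makes up the separate dihydrogen molecule. Within the ring, C1-C10, C1-C3, C8-C11 and C11-C5 gain double-bond character, while C10-C8 and C5-C3 give up their drawn double-bond form as the ring becomes an arene. The changed group stands on C8. In the 3-chlorophenyl member, C8 carries a 3-chlorophenyl ring through a carbon-carbon bond; in the fluoro member, it carries a fluorine atom. C8 bears neither H1 nor H11: it is bonded directly to C11, the carbon of C11-H11, and C10 separates it from C1, the carbon of H1-C1. On the right-hand side the group remains on C8, now an atom of the arene ring.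

Only the level changes; the reaction energies stay electronic and in the gas phase; two reaction energies within 1.0 kcal/mol of each other are too close to call; otherwise the more negative one is named as the lower; at neither level is a structure relaxed again: reactants and products stand as optimised at B3LYP-D3(BJ)/def2-SVP; for both members the reaction energy is taken between the separate, relaxed molecules of the two sides, right-hand side less left-hand side. Taken at M06-2X/def2-TZVP, the reaction energy is -0.7 kcal/mol in the 3-chlorophenyl member's case and 1.1 kcal/mol in the fluoro member's, so that the 3-chlorophenyl member lies 1.8 kcal/mol lower. The reaction energies at ωB97M-V/def2-TZVP are 0.6 kcal/mol (the 3-chlorophenyl member) and 2.4 kcal/mol (the fluoro member), so that the 3-chlorophenyl member lies 1.8 kcal/mol lower. On paper, the fluoro member's reaction forwards and the 3-chlorophenyl member's backwards add up to an exchange, whose energy is the fluoro member's reaction energy less the 3-chlorophenyl member's. As the level changes, the 3-chlorophenyl member's reaction energy shifts by +1.3 kcal/mol, the fluoro member's by +1.3 kcal/mol: the difference stays at +1.8 kcal/mol, the same to the tenth. For this class the count runs over 107 pairs, which draw on 71 reactions: by size, reaction energies shift by 1.5 kcal/mol in the median and differences change by 0.1 kcal/mol; eight in ten differences change by no more than 0.2 kcal/mol; for the 45 pairs that can be ranked at M06-2X/def2-TZVP, the ranking at ωB97M-V/def2-TZVP is the same in 43, reversed in none and too close to call in 2; this pair is one of the pairs counted for the class. Looking ahead to the next pair of this class, the difference at ωB97M-V/def2-TZVP can be put equal to the one at M06-2X/def2-TZVP, a rule that is off by 0.2 kcal/mol or less eight times out of ten; of the 45 ranked pairs the ranking survives in 43; a difference changes by 0.1 kcal/mol in the median, a reaction energy on its own shifts by 1.5 kcal/mol: at least twice as much; the accuracy of either level is not what these counts test. The rule holds exactly here: the difference is the same to the tenth at both settings; the 3-chlorophenyl member stays the lower member, at M06-2X/def2-TZVP and at ωB97M-V/def2-TZVP.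

How often such an estimate holds was counted on some computed cases of the class; for further cases it may hold less often.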